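Reading the groups straight off the drawing of `O=[C:6]=[C:9](C(F)(F)F)C(F)(F)F.[CH:3]#[CH:4]>>O=[C:6]1[C:9](C(F)(F)F)(C(F)(F)F)[CH:4]=[CH:3]1`: two trifluoromethyl groups on C9, an oxygen on C6, one hydrogen each on C3 and C4.

The step drawn here, read from left to right, is a [2+2] cycloaddition of a ketene with an alkyne to a cyclobutenone.

The ketene backbone runs oxygen, C6, C9, with a double bond on each side of C6. C6 has no hydrogen and no substituent beyond those two double-bond partners. C9 has its double bond to C6 and the two trifluoromethyl carbons, and no hydrogen either. Each trifluoromethyl carbon holds three fluorines, and those groups take no part in the bond changes. The partner is acetylene: C3 and C4 joined by a triple bond, with one hydrogen at each end. As drawn, those two carbons are equivalent, and C3 and C4 differ by label alone. The two reacting carbons of the ketene are different: C6 holds the oxygen, C9 holds the two trifluoromethyl groups.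

Two bonds form, both between the two molecules: C9-C4 forms and C6-C3 forms. C9-C6 drops to a single bond. C3-C4 drops from a triple to a double bond. Nothing breaks outright, and every atom of both molecules ends up in the one product. The carbon-oxygen double bond on C6 stays as drawn, as do the carbon-fluorine and carbon-hydrogen bonds.

The product `O=[C:6]1[CH:3]=[CH:4][C:9]1(C(F)(F)F)C(F)(F)F` has a new four-membered ring of carbon atoms. In it, C6 is a ring carbonyl carbon, C9 bears its two trifluoromethyl groups and has four carbon neighbours, and C3 and C4 each bear one hydrogen and share the ring's double bond.

In this class two molecules meet at the saddle point; level, geometries and harmonic frequencies: B3LYP-D3(BJ)/def2-SVP; ideal gases, 298.15 K, 1 atm each; barriers count from the separated molecules. A Gibbs free energy of activation adds to the electronic barrier the changes in zero-point energy, thermal enthalpy and, times minus the temperature, entropy. 26.1 kcal/mol in electronic energy, 38.0 kcal/mol in free energy: a correction of +11.9 kcal/mol. The entropy term alone comes to +12.5 kcal/mol: at the saddle point two molecules move as one unit, and free motion has turned into vibration. In the 70 reactions counted for this class the median correction is +11.9 kcal/mol, four in five from +10.2 kcal/mol to +13.6 kcal/mol; here it lies inside that range. Adding 11.9 kcal/mol to the electronic barrier of each of these reactions gave the one in free energy to within 1.7 kcal/mol in at least four cases in five: the margin to keep. Here: 38.0 kcal/mol by the sum, 38.0 kcal/mol by the calculation: 0.0 kcal/mol apart, inside the margin.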